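`N#CC/[CH:5]=[CH:8]/[CH2:6][B:4](Cl)Cl>>N#CC[C@H:5]([CH:8]=[CH2:6])[B:4](Cl)Cl`

`Cl[B:4](Cl)[CH2:6]/[CH:8]=[CH:5]/c1cccnc1>>Cl[B:4](Cl)[C@H:5](c1cccnc1)[CH:8]=[CH2:6]`

Each of the two reactions drawn here, read from left to right, is a 1,3-borotropic shift of an allylboron compound.

Both reactions share one reacting frame: a boron atom, B4, carries two chlorine atoms and is bonded to the methylene carbon C6; C6 is joined to C8, and C8 is joined by a trans double bond to C5. In both, B4-C5 forms and B4-C6 breaks in the same step. C6-C8 rises to a double bond, and C8-C5 drops to a single bond. The one group that is changed stands on C5, the carbon that gains the bond to boron, and it remains on C5 in the product. In the cyanomethyl member, C5 carries a methylene group that bears a cyano group. In the 3-pyridyl member, C5 carries a pyridine ring, and one ring carbon separates the point of attachment from the ring nitrogen. That ring has six atoms. Each product is an isomer of its reactant. There, C5 holds B4, one hydrogen, C8 and the changed group, which makes it a stereocentre. C8 and C6 form a vinyl group with C6 as its methylene end.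

For either member a barrier is the height above the reactant at its lowest located minimum; the barriers are given at B3LYP-D3(BJ)/def2-SVP, in the gas phase, all of them; gaps of 1.0 kcal/mol or less are left uncalled; one set of geometries, from B3LYP-D3(BJ)/def2-SVP, serves both kinds of energy, and the harmonic frequencies come from there too; to get the zero-point-corrected energy, the harmonic vibrations' zero-point energy is added to the electronic energy. The barriers in electronic energy are 24.7 kcal/mol for the cyanomethyl member and 26.1 kcal/mol for the 3-pyridyl member: the cyanomethyl member has the lower barrier, by 1.4 kcal/mol. In the zero-point-corrected energy the calculation gives 24.7 kcal/mol for the cyanomethyl member and 25.7 kcal/mol for the 3-pyridyl member; with 1.0 kcal/mol between the two, the barriers are too close to call. The cyanomethyl member's barrier moves by 0.0 kcal/mol from electronic energy to the zero-point-corrected energy, the 3-pyridyl member's by -0.4 kcal/mol; taken as the 3-pyridyl member's barrier less the cyanomethyl member's, the gap is +1.4 kcal/mol in electronic energy and +1.0 kcal/mol in the zero-point-corrected energy, a move of 0.4 kcal/mol. Across 130 counted pairs of 95 reactions in this class, by size, the median move is 0.5 kcal/mol for a barrier and 0.3 kcal/mol for a gap, and eight gaps of ten move by 0.6 kcal/mol or less; 88 of the pairs have a gap that is called in electronic energy: in the zero-point-corrected energy the order is kept in 72 of these, turned round in none and too close to call in 16; the count takes in this pair too. As for a further pair of this class, take the gap in electronic energy as the estimate of the gap in the zero-point-corrected energy, usually to within 0.6 kcal/mol; the barriers themselves move somewhat further: 0.5 kcal/mol in the median against 0.3 kcal/mol, less than twice as far; the 0.6 kcal/mol comes from the spread of the gaps' moves and says nothing of the error of the harmonic treatment. This pair's gap moves by 0.4 kcal/mol, within the allowance of 0.6 kcal/mol; the order of the two is called in electronic energy and too close to call in the zero-point-corrected energy.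

How often such an estimate holds was counted on some computed cases of the class; for further cases it may hold less often.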